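The reactant end of the path holds two separate molecules. The reaction as drawn is `C/[N+:9]([CH2-:5])=[CH:6]/c1ccccc1.[CH:7]#[CH:8]>>C[N:9]1[CH2:5][CH:8]=[CH:7][C@H:6]1c1ccccc1`. The step drawn here, read from left to right, is a 1,3-dipolar cycloaddition of an azomethine ylide to an alkyne.

Take the ylide atom by atom. N9 bears a methyl group and a positive formal charge. It is bonded to C5, a methylene end with a negative formal charge, and by a double bond to C6, which carries a phenyl ring and one hydrogen. The alkyne has C7 and C8 joined by a triple bond, each of them with one hydrogen.

Two bonds form: C6-C7 joins the phenyl-bearing carbon to one alkyne carbon, and C5-C8 joins the methylene end to the other. A ring of five atoms closes, made up of N9, C5, C8, C7 and C6. In that ring C5 lies between N9 and C8, and C6 lies between N9 and C7. In the product as drawn, C6-N9 drops to a single bond, C7-C8 is a double bond inside the ring, and N9 holds its methyl group with no formal charge. C6 carries the phenyl ring and is a stereocentre.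

What stays open is the place of the transition state on the path, its height, and how far the new bonds have come there. Two conventions go with the numbers. The setting, unless another is named: electronic energy, B3LYP-D3(BJ)/def2-SVP, the gas phase; a barrier is measured from the complex of the two partners. By bond order is meant the Wiberg bond order in the IAO basis, by charge the IAO charge. What are the distances C6-C7 and C5-C8 on the climb, and with what bond orders? The point at 25% of the stretch of the path in which the bonds change has an electronic energy at B3LYP-D3(BJ)/def2-SVP in the gas phase of 4.6 kcal/mol above the complex of the two partners, with 2.50 Å for C6-C7 (bond order 0.19), 2.43 Å for C5-C8 (0.23).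

Where does the transition state lie? The transition state lies at 26% of the stretch of the path in which the bonds change.

How high is that barrier? The calculation gives a barrier above the complex of the two partners, in electronic energy at B3LYP-D3(BJ)/def2-SVP in the gas phase that comes to 4.7 kcal/mol. Beside it stands a barrier above the complex of the two partners, in electronic energy at ωB97M-V/def2-TZVP//B3LYP-D3(BJ)/def2-SVP in the gas phase that comes to 5.4 kcal/mol.

Is this transition state early or late? Early or late is judged here by the bond orders: on average the two forming bonds have come 20% of their way at the transition state (early under 40%, late over 60%), which makes it early; the place on the way, in per cent of the stretch, is a second measure. The path has a single stage.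

What lengths and bond orders do C6-C7 and C5-C8 reach beyond the barrier? The point at 97% of the stretch of the path in which the bonds change has an electronic energy at B3LYP-D3(BJ)/def2-SVP in the gas phase of 62.8 kcal/mol below the complex of the two partners, with 1.68 Å for C6-C7 (bond order 0.92), 1.56 Å for C5-C8 (0.98). At 97% of that stretch the path is not yet at its end: the energy there lies 15.0 kcal/mol above the minimum at the product end of the path. The step carries a -77.8 kcal/mol reaction energy between the minima at the two ends of the path, in electronic energy at B3LYP-D3(BJ)/def2-SVP in the gas phase.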